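On seeing the two structures, the forecaster thought of a dipole meeting an alkene, with both new bonds expected in a single event but to unequal extents. The forecaster reasoned that the diazo carbon should be the nucleophilic end of its molecule. It reasoned that the alkene carbon remote from the aldehyde should be the electrophilic end of the other. The carbon-carbon contact was therefore expected to be the tighter of the two at the saddle point, and the nitrogen-carbon contact was expected to stay longer. The forecaster argued that the trimethylsilyl group and the methyl group, which meet at the same new bond, should stretch that contact somewhat and should add to the barrier. It reasoned that the aldehyde should stay conjugated with the alkene and that the barrier should remain moderate. The forecaster assumed an energy-releasing ring closure with not much rehybridisation at the top, so long forming bonds and an early transition state were expected.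

What has to be fixed before any of this can be tested? The names, to begin with: partner A is `C[Si](C)(C)[CH:5]=[N+:9]=[N-:2]`, which bears N2, C5 and N9, and partner B is `C/[CH:4]=[CH:3]/C=O`, which bears C3 and C4. As drawn in `C[Si](C)(C)[CH:5]=[N+:9]=[N-:2].C/[CH:4]=[CH:3]/C=O>>C[Si](C)(C)[C@H:5]1[N:9]=[N:2][C@@H:3](C=O)[C@@H:4]1C`, C5-C4 forms and N2-C3 forms, and the product `C[C@H]1[C@H](C=O)N=N[C@@H]1[Si](C)(C)C` holds a ring of five atoms with the silyl, methyl and aldehyde groups on its three carbons.

How close have the carbon atoms come at the saddle point? The optimised structure has C5-C4 at 2.05 Å at the transition state. The forecast of 2.28 Å for C5-C4 was 0.23 Å too long. And the other contact, from the terminal nitrogen to the carbon next to the aldehyde? There the geometry shows N2-C3 at 2.47 Å. On this second distance, the forecast of 2.58 Å for N2-C3 was 0.11 Å too long, which counts as a hit.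

A distance alone does not tell how much bonding is present, and a measure of bonding must be agreed upon. For what comes next, the charges are IAO charges and the bond orders are of Wiberg's kind, in the IAO basis, at B3LYP-D3(BJ)/def2-SVP. By that measure, the bond order of N2-C3 at the transition state, 0.22, is smaller than that of C5-C4, 0.49. Does the electron density move between the molecules as well? In the calculation, partner A has given up 0.22 e of charge at the transition state.

Where on the way from reactants to product does the saddle point stand? The bond orders can be counted as a share of their whole change: on average the two forming bonds stand at 36% of their change in bond order at the transition state. As to the position, the blind forecast that the transition state would be early holds: the transition state is early.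

What remains is the height of the climb, and a height means nothing until its convention is named. Here the level is M06-2X/def2-TZVP//B3LYP-D3(BJ)/def2-SVP in the gas phase and the energies are given in electronic energy, unless something else is named; a barrier is counted from the separated molecules. The product side is reached with a reaction energy of -23.3 kcal/mol in electronic energy between the separate, relaxed molecules of the two sides at M06-2X/def2-TZVP//B3LYP-D3(BJ)/def2-SVP in the gas phase. The saddle point itself stands at a barrier in electronic energy above the separated molecules at M06-2X/def2-TZVP//B3LYP-D3(BJ)/def2-SVP in the gas phase that comes to 12.7 kcal/mol. The blind forecast of 14.0 kcal/mol for the barrier in electronic energy above the separated molecules at M06-2X/def2-TZVP//B3LYP-D3(BJ)/def2-SVP in the gas phase was 1.3 kcal/mol too high, which counts as a hit.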